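I start with the drawing: `C=CC[N+:7](=[CH2:9])[O-:5].COC(=O)O[CH:3]=[CH2:4]>>C=CC[N:7]1[CH2:9][CH2:4][C@H:3](OC(=O)OC)[O:5]1`. N7 carries an allyl group, and it has a double bond to C9 and a single bond to O5. N7 has the formal positive charge and O5 the formal negative one. C9 is a bare methylene end. In the other molecule, C3 and C4 share a double bond. C4 is a methylene end too. C3 carries one hydrogen and an oxygen, and that oxygen leads on to a methyl carbonate group. So the carbonate stands directly on one reacting carbon, and the allyl group stands on the nitrogen between C9 and O5.

Now I pair the ends. C9-C4 forms. O5-C3 forms. C9-N7 drops to a single bond, and C4-C3 drops to a single bond. The product has a ring of five atoms: N7, C9, C4, C3 and O5. The carbonate stays on C3, the ring carbon next to O5, and the allyl group stays on N7.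

The step drawn here, read from left to right, is a 1,3-dipolar cycloaddition of a nitrone to an alkene.

The saddle point has a ring of five reacting atoms, and its shape is endo. It was optimised at B3LYP-D3(BJ)/def2-SVP in gas phase, and so were the minima on both sides. Every other level is a single point on those geometries.

That leaves two open questions. How high is this barrier? And how far does the number differ from level to level? I take the differences now and the barriers after them.

The level is B3LYP-D3(BJ)/def2-SVP in the gas phase and the energies are given in electronic energy, unless something else is named; a barrier is counted from the separated molecules.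

I keep the functional and change only the basis set. In electronic energy in the gas phase, the change from B3LYP-D3(BJ)/def2-SVP to B3LYP-D3(BJ)/def2-TZVP//B3LYP-D3(BJ)/def2-SVP raises the barrier, counted from the separated molecules, by 6.2 kcal/mol.

The next level brings a new functional and a new basis set. In electronic energy in the gas phase, the change from B3LYP-D3(BJ)/def2-SVP to M06-2X/6-31G(d)//B3LYP-D3(BJ)/def2-SVP raises the barrier, counted from the separated molecules, by 2.6 kcal/mol.

The third level has another functional and returns to the basis set of the first. In electronic energy in the gas phase, the change from B3LYP-D3(BJ)/def2-SVP to ωB97M-V/def2-TZVP//B3LYP-D3(BJ)/def2-SVP raises the barrier, counted from the separated molecules, by 7.3 kcal/mol.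

One level remains. In electronic energy in the gas phase, the change from B3LYP-D3(BJ)/def2-SVP to ωB97X-D/6-311+G(d,p)//B3LYP-D3(BJ)/def2-SVP raises the barrier, counted from the separated molecules, by 6.6 kcal/mol.

Those are the differences. Now I want the heights themselves, in the same order, with the geometry's own level at the head. On the geometries optimised at B3LYP-D3(BJ)/def2-SVP, the saddle point's and those of the minima on both sides, the barrier in electronic energy above the separated molecules in the gas phase comes to 7.5 kcal/mol at B3LYP-D3(BJ)/def2-SVP, 13.7 kcal/mol at B3LYP-D3(BJ)/def2-TZVP, 10.1 kcal/mol at M06-2X/6-31G(d), 14.8 kcal/mol at ωB97M-V/def2-TZVP and 14.1 kcal/mol at ωB97X-D/6-311+G(d,p).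

That settles the saddle point, and I turn to the two ends of the step. What separates the ring product from the two starting molecules? The same levels answer in the same order. I begin with a -39.2 kcal/mol reaction energy in electronic energy between the separate, relaxed molecules of the two sides at B3LYP-D3(BJ)/def2-SVP in the gas phase. The ring product then comes out with a -31.3 kcal/mol reaction energy in electronic energy between the separate, relaxed molecules of the two sides at B3LYP-D3(BJ)/def2-TZVP//B3LYP-D3(BJ)/def2-SVP in the gas phase. Next comes a -49.6 kcal/mol reaction energy in electronic energy between the separate, relaxed molecules of the two sides at M06-2X/6-31G(d)//B3LYP-D3(BJ)/def2-SVP in the gas phase. After that I have a -42.5 kcal/mol reaction energy in electronic energy between the separate, relaxed molecules of the two sides at ωB97M-V/def2-TZVP//B3LYP-D3(BJ)/def2-SVP in the gas phase. The list ends with a -40.5 kcal/mol reaction energy in electronic energy between the separate, relaxed molecules of the two sides at ωB97X-D/6-311+G(d,p)//B3LYP-D3(BJ)/def2-SVP in the gas phase.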